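Student: If somebody sees only the drawn structures of this cycloaddition, how close can they come to the barrier and to the geometry of the saddle point?

Let us begin with what the forecaster had in hand. It saw the two reactants, the product, the list of bonds that change, and the level and medium of the calculation. It saw no energy, no length and no bond order. The reaction itself is `Br[c:8]1o[cH:4][cH:2][cH:9]1.C/[CH:1]=[CH:6]/C#N>>C[C@@H:1]1[C@:8]2(Br)O[C@@H:4]([CH:2]=[CH:9]2)[C@H:6]1C#N`, and partner A is `Br[c:8]1[cH:9][cH:2][cH:4]o1`, which bears C2, C4, C8 and C9, and partner B is `C/[CH:1]=[CH:6]/C#N`, which bears C1 and C6. From the drawing alone anyone can read the following. C8 carries the bromine atom and C4 is the other ring carbon next to the oxygen atom. C1 carries the methyl group and C6 carries the cyano group. C8-C1 forms and C4-C6 forms, so a new ring closes across the five-membered ring of the bromine compound. C9-C2 rises to a double bond, while C1-C6 drops to a single bond. At the saddle point the reacting atoms form a ring of six atoms, and the path studied is the endo one.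

Now the reasoning. The forecaster reasoned that the ring of the bromine compound would give up its special stabilisation during the climb, and it thought that this should make the climb costly. It judged a single cyano group on an alkene that also carries a methyl group to be only a moderate help. The forecaster thought the bromine atom would make the ring partner still more reluctant. For the geometry, the forecaster pictured electron flow from the ring oxygen toward the cyano-bearing end of the alkene, mistaking C6 for the electrophilic end (which in this alkene is the far carbon, C1), so it expected C4-C6 to be the tighter contact. It expected C8-C1 to trail with a clearly longer distance, because it thought that the two carbons bearing substituents would approach with more difficulty. The forecaster assumed that the reaction would release only a small amount of energy, and it concluded that the saddle point should be central.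

Then comes the calculation, starting with the geometry. The optimised saddle point has C8-C1 at 2.09 Å at the transition state. On this contact, the forecast of 2.52 Å for C8-C1 is 0.43 Å longer than the calculated value. The other new contact appears as C4-C6 at 2.19 Å. The forecast of 2.12 Å for C4-C6 is 0.07 Å shorter than the calculated value and counts as a hit. But the guess that C4-C6 would be the tighter contact, with C8-C1 trailing, does not hold: C8-C1 is the shorter of the two.

How far have the bonds come at that point? A word on definitions is needed: by bond order is meant the Wiberg bond order in the IAO basis, by charge the IAO charge, at B3LYP-D3(BJ)/def2-SVP. In these terms C8-C1 has made 49% of its change in bond order at the transition state, and C4-C6 has made 41% of its change in bond order. As to where the saddle point lies along the way, the blind forecast that the transition state would be central holds: the saddle point is central.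

The energy remains, and its convention must be fixed beforehand: barriers are counted from the separated molecules; unless something else is named they are given in electronic energy, in the gas phase, at PBE0-D3(BJ)/def2-TZVP//B3LYP-D3(BJ)/def2-SVP. Splitting the climb into parts, the computation assigns an electronic distortion energy of partner A of 23.6 kcal/mol at B3LYP-D3(BJ)/def2-SVP in the gas phase. Next to it stands an electronic distortion energy of partner B of 16.8 kcal/mol at B3LYP-D3(BJ)/def2-SVP in the gas phase. Against these costs the distorted molecules are credited with an electronic interaction energy of -22.4 kcal/mol between the two distorted partners at the transition state at B3LYP-D3(BJ)/def2-SVP in the gas phase. The geometry level itself yields an 18.1 kcal/mol barrier in electronic energy above the separated molecules at B3LYP-D3(BJ)/def2-SVP in the gas phase. With the refined energies the calculation arrives at a 17.9 kcal/mol barrier in electronic energy above the separated molecules at PBE0-D3(BJ)/def2-TZVP//B3LYP-D3(BJ)/def2-SVP in the gas phase. For this height, the blind forecast of 22.0 kcal/mol for the barrier in electronic energy above the separated molecules at PBE0-D3(BJ)/def2-TZVP//B3LYP-D3(BJ)/def2-SVP in the gas phase lies 4.1 kcal/mol over the calculated value.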